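`C[C:2]#[N+:7][CH-:5][C:4](Oc1ccccc1)=[C:3](C)[CH3:1]>>C/[CH:2]=[N:7]/[CH:5]=[C:4](/Oc1ccccc1)[C:3](C)=[CH2:1]`

`CC(C)[C:4]([CH-:5][N+:7]#[C:2]C)=[C:3](C)[CH3:1]>>CC(C)/[C:4](=[CH:5]/[N:7]=[CH:2]/C)[C:3](C)=[CH2:1]`

Each of the two reactions drawn here, read from left to right, is a [1,6] shift of hydrogen from a methyl group, cis to the dipole on the far carbon of the vinyl group, to the nitrile carbon of a C-vinyl nitrile ylide, giving a 2-azatriene.

The single change between the two structures is the group on C4: a phenoxy group, joined to C4 through its oxygen, in the phenoxy member, and an isopropyl group, joined to C4 through its central carbon, in the isopropyl member. All other atoms are the same in the two reactants. Each reactant has a chain running through C1, C3, C4, C5, N7 and C2. C2 carries a methyl group and is joined to N7 by a triple bond; N7 bears the formal positive charge, and C5, a carbon with one hydrogen, bears the formal negative charge. C4 is joined to C3 by a double bond, and C3 carries two methyl groups, one of which is C1, the carbon holding H1. In both reactions the H1-C1 bond breaks and the H1-C2 bond forms. Along the chain, C1-C3 rises to a double bond, C3-C4 drops to a single bond and C4-C5 rises to a double bond, while the link between C2 and N7, triple in the reactant, is double in the product. The changed group stands on C4, which belongs to neither H1-C1 nor H1-C2: it lies two bonds from C1 and three from C2. Each product has a methylene end at C1, a methyl group on C3, one hydrogen on C5, and both H1 and a methyl group on C2.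

Both members' barriers are counted from the reactant at its lowest located minimum; no structure is optimised anew in the solvent model: the geometries are the gas-phase ones; a gap is called only where it is larger than 1.0 kcal/mol; every barrier below is an electronic energy at B3LYP-D3(BJ)/def2-SVP.

The barriers in the gas phase are 13.4 kcal/mol for the phenoxy member and 10.2 kcal/mol for the isopropyl member: the two lie 3.2 kcal/mol apart, and the isopropyl member has the lower barrier.

The phenoxy member's barrier stands at 14.0 kcal/mol and the isopropyl member's at 10.6 kcal/mol in a conductor-like polarizable continuum model of toluene; the gap is 3.4 kcal/mol, and the lower barrier is the isopropyl member's.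

Between the gas phase and the conductor-like model of toluene the two barriers move by +0.6 kcal/mol (the phenoxy member) and +0.4 kcal/mol (the isopropyl member); the gap, the isopropyl member's barrier less the phenoxy member's, goes from -3.2 kcal/mol to -3.4 kcal/mol: a move of 0.2 kcal/mol.

With 162 pairs of 148 reactions of this class counted, barriers move by 0.6 kcal/mol in the median, gaps by 0.1 kcal/mol, each taken without its sign; in eight of ten pairs the gap moves by 0.3 kcal/mol at most; 55 of the pairs have a gap that is called in the gas phase: in the conductor-like model of toluene the order is kept in 50 of these, turned round in none and too close to call in 5; this pair is among those counted.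

Should a further pair of this class come up, the gap in the gas phase stands for the gap in the conductor-like model of toluene, give or take 0.3 kcal/mol in eight cases of ten; a single barrier is another matter: its median move, 0.6 kcal/mol, is at least twice the gap's, 0.1 kcal/mol; how true the continuum model is lies outside these numbers.

Worked on this pair: a move of 0.2 kcal/mol, within the allowance of 0.3 kcal/mol; and the order stands: the lower barrier is the isopropyl member's in the gas phase and in the conductor-like model of toluene.

How often such an estimate holds was counted on some computed cases of the class; for further cases it may hold less often.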